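Look at the groups around the reacting atoms in `COC(=O)[C:4]#[N+:6][N-:1]C.C[C:7](C1CC1)=[CH2:9]>>COC(=O)[C:4]1=[N:6][N:1](C)[C@:7](C)(C2CC2)[CH2:9]1`. On the left-hand molecule the ester group sits on C4 and a methyl group sits on N1, with N6 between those two atoms. N6 carries the plus charge and N1 the minus charge. On the alkene, C7 bears a methyl group and a cyclopropyl ring, while C9 is a plain methylene end. Two bonds form, C4-C9 and N1-C7, and they close a ring of five atoms in the product: C4, N6, N1, C7 and C9. C9-C7 drops to a single bond, and C4-N6 drops from a triple to a double bond. In the product C7 holds N1, C9, the methyl group and the cyclopropyl ring.

The step drawn here, read from left to right, is a 1,3-dipolar cycloaddition of a nitrile imine to an alkene.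

The saddle point and the minima on both sides were optimised at B3LYP-D3(BJ)/def2-SVP, and at the saddle point the reacting atoms form a ring of five atoms. Every other level here is a single point on those structures. How high is the barrier, and how far does that number differ from level to level?

For the energies that come next, the setting, unless another is named: electronic energy, B3LYP-D3(BJ)/def2-SVP, the gas phase, with a barrier measured from the separated molecules. The calculation puts the step at a 1.2 kcal/mol barrier at B3LYP-D3(BJ)/def2-SVP in the gas phase, in electronic energy, above the separated molecules. The second starting point is the complex, and from there the step carries a 10.7 kcal/mol barrier at B3LYP-D3(BJ)/def2-SVP in the gas phase, in electronic energy, above the complex of the two partners. Counted from the complex of the two partners the barrier in electronic energy at B3LYP-D3(BJ)/def2-SVP in the gas phase is 9.5 kcal/mol higher than counted from the separated molecules. The depth of the complex is no sharp number here: in a double-zeta basis close partners borrow each other's basis functions, and that lowers both the complex and the transition state by a few kcal/mol against the separated molecules. For the whole step, read from left to right, the optimised structures have a -67.8 kcal/mol reaction energy at B3LYP-D3(BJ)/def2-SVP in the gas phase, in electronic energy, between the separate, relaxed molecules of the two sides.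

What does a change of basis set alone do to these numbers? A single point on the same structures has a 4.7 kcal/mol barrier at B3LYP-D3(BJ)/def2-TZVP//B3LYP-D3(BJ)/def2-SVP in the gas phase, in electronic energy, above the separated molecules. With B3LYP-D3(BJ)/def2-SVP as the reference, B3LYP-D3(BJ)/def2-TZVP//B3LYP-D3(BJ)/def2-SVP gives a barrier, counted from the separated molecules, that is 3.5 kcal/mol higher, in electronic energy in the gas phase. For the step as a whole it has a -59.8 kcal/mol reaction energy at B3LYP-D3(BJ)/def2-TZVP//B3LYP-D3(BJ)/def2-SVP in the gas phase, in electronic energy, between the separate, relaxed molecules of the two sides.

And with another functional on that basis set? On the same structures the step now carries a 6.6 kcal/mol barrier at ωB97M-V/def2-TZVP//B3LYP-D3(BJ)/def2-SVP in the gas phase, in electronic energy, above the separated molecules. With B3LYP-D3(BJ)/def2-SVP as the reference, ωB97M-V/def2-TZVP//B3LYP-D3(BJ)/def2-SVP gives a barrier, counted from the separated molecules, that is 5.4 kcal/mol higher, in electronic energy in the gas phase. From the left side to the right side this single point has a -72.1 kcal/mol reaction energy at ωB97M-V/def2-TZVP//B3LYP-D3(BJ)/def2-SVP in the gas phase, in electronic energy, between the separate, relaxed molecules of the two sides.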